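The bonds to be made in `[CH:3]#[N+:7][NH-:6].c1cncc([C:5]#[CH:1])c1>>c1cncc(-[c:5]2[nH:6][n:7][cH:3][cH:1]2)c1` are C3-C1 and N6-C5. The step drawn here, read from left to right, is a 1,3-dipolar cycloaddition of a nitrile imine to an alkyne. Nothing has to be broken outright: C3-N7 and C1-C5, both triple bonds as drawn, stay on as bonds between the same atoms, and so does N7-N6. The nitrile imine is a chain of three heavy atoms. C3 carries a hydrogen and is triply bonded to N7, which bears the formal positive charge. N6, singly bonded to N7, carries a hydrogen and the formal negative charge. The alkyne is a pyridine ring with an ethynyl group, and one ring carbon stands between the carbon bearing that group and the ring nitrogen. C5 is the alkyne carbon joined to the pyridine ring, and C1 is the terminal alkyne carbon, carrying a hydrogen. The new connections pair the ends of the two reactants: C3 of the nitrile imine goes to the terminal C1, and N6 goes to C5, the carbon with the pyridine ring on it. At the reacting atoms, then, the pyridine ring on C5 is the one group beyond hydrogen. At the saddle point C3, N7, N6, C5 and C1 form a ring of five atoms. The product has a new five-membered ring with two neighbouring nitrogens, and the formal charges of the nitrile imine are gone. In that ring C3, C1 and N6 each carry a hydrogen, and C5 carries the pyridine ring. On geometries from B3LYP-D3(BJ)/def2-SVP throughout: electronic energies in the gas phase, with barriers from the separated molecules. +3.4 kcal/mol: by so much this step's barrier moves from B3LYP-D3(BJ)/def2-SVP, 4.9 kcal/mol, to ωB97M-V/def2-TZVP, 8.3 kcal/mol. In its class, 103 steps computed alike, the same change comes to +3.5 kcal/mol in the median and to between +2.6 kcal/mol and +4.8 kcal/mol in eight of ten: this step lies inside that span. Add the class's median to a barrier at B3LYP-D3(BJ)/def2-SVP: in eight of ten or more of these steps the sum lay within 1.3 kcal/mol of the barrier at ωB97M-V/def2-TZVP; on a next step of the class allow for as much. On this step itself 4.9 kcal/mol with the median added gives 8.4 kcal/mol, 0.1 kcal/mol from the 8.3 kcal/mol at ωB97M-V/def2-TZVP: within that allowance.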